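`FC(F)(F)[C:3]#[N+:5][O-:7].C[C@H](Br)[CH:4]=[O:8]`

Start with the ring of five reacting atoms at the saddle point: C3, N5, O7, C4 and O8, all in the reaction as drawn, `FC(F)(F)[C:3]#[N+:5][O-:7].C[C@H](Br)[CH:4]=[O:8]>>C[C@H](Br)[C@@H:4]1[O:7][N:5]=[C:3](C(F)(F)F)[O:8]1`.

As drawn, from left to right, this step is a 1,3-dipolar cycloaddition of a nitrile oxide to a carbonyl group.

What does each molecule bring? One is the nitrile oxide: C3 is triple-bonded to N5, N5 bears the positive formal charge, O7 bears the negative one, and a trifluoromethyl group sits on C3. The other is an aldehyde: C4 bears a hydrogen and is double-bonded to O8, and its neighbouring carbon is a stereocentre with a bromine, a methyl group and a hydrogen.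

Which bonds change? Two bonds form: C3-O8 closes between the nitrile carbon and the carbonyl oxygen, and O7-C4 closes between the nitrile oxide oxygen and the carbonyl carbon. In the same step, C3-N5 drops to a double bond and O8-C4 drops to a single bond.

What is new in the product? You see a ring closed by C3-O8 and O7-C4, in which C3 bears the trifluoromethyl group, C4 is a new stereocentre bearing its hydrogen and the bromine-bearing carbon, and N5 and O7 carry no formal charge.

Measured from the separated molecules, the two barriers share one level, B3LYP-D3(BJ)/def2-SVP in the gas phase, which also gave geometries and harmonic frequencies; in this class two molecules meet at the saddle point. Vibrations keep half a quantum each even at absolute zero: the zero-point energy; its change on the way to the saddle point goes into the barrier. +0.7 kcal/mol: that is the correction of this step, whose barrier is 12.0 kcal/mol in electronic energy and 12.7 kcal/mol with zero-point energy. 69 of this class's steps give a median correction of +1.0 kcal/mol; their middle four fifths span +0.7 kcal/mol to +1.7 kcal/mol; the step told here lies at the lower end of that range. A margin of 0.7 kcal/mol around the electronic barrier plus 1.0 kcal/mol took in at least four in five of these steps: keep it for a further step. Checked on this step itself: 13.0 kcal/mol from the rule, 12.7 kcal/mol from the calculation, a distance of 0.3 kcal/mol, inside the margin.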